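Notes to self on this cycloaddition fork. Start with the drawing. `[CH:2]#[N+:1][CH2-:7]` is the three-atom partner and `FC(F)(F)OC[C:4]#[CH:6]` is the alkyne. In the three-atom partner N1 stands in the middle with a formal plus charge. C2 is triple-bonded to N1 and carries one hydrogen, while C7 is a methylene end with the formal minus charge. Neither end has anything on it but hydrogen. In the alkyne, C6 is the terminal carbon with its one hydrogen. C4 carries the whole substituent: a methylene, then an oxygen, then the trifluoromethyl group. The one thing that tells the two alkyne carbons apart is that group on C4.

Both ends of the three-atom unit must bond to the alkyne, and there are two ways to pair them. Path 2 is `[CH:2]#[N+:1][CH2-:7].FC(F)(F)OC[C:4]#[CH:6]>>FC(F)(F)OC[C:4]1=[CH:6][CH2:7][N:1]=[CH:2]1`: C2-C4 forms and C7-C6 forms. Path 1 is `[CH:2]#[N+:1][CH2-:7].FC(F)(F)OC[C:4]#[CH:6]>>FC(F)(F)OC[C:4]1=[CH:6][CH:2]=[N:1][CH2:7]1`: C2-C6 forms and C7-C4 forms. Same atoms, opposite pairing. The products `FC(F)(F)OC[C:4]1=[CH:6][CH2:7][N:1]=[CH:2]1` and `FC(F)(F)OC[C:4]1=[CH:6][CH:2]=[N:1][CH2:7]1` are both five-membered rings with one nitrogen, and each keeps the alkyne's triple bond and the C2-N1 triple bond as ring double bonds. On path 2 the carbon with the substituent ends up bonded to the imine carbon C2. On path 1 it ends up bonded to the methylene carbon C7.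

Now what a forecaster would make of this before any numbers. The forecaster reasoned that the occupied orbital of the electron-rich dipole would dominate its pairing with the empty orbital of the alkyne. It thought that C2 would behave like a carbene and would seek the more electrophilic alkyne carbon. The forecaster argued that the inductive pull of the substituent would leave C6 as the more electron-poor and more accessible carbon. C4 should be the electron-richer carbon and the harder one to reach. Path 1 would then match this preference, with C2 going to C6 and C7 going to C4. The forecaster expected that path 1 would have the lower barrier. It judged that the substituent would polarise the triple bond only weakly, and that the gap between the barriers would reflect that weak bias.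

The level is ωB97M-V/def2-TZVP//B3LYP-D3(BJ)/def2-SVP in the gas phase and the energies are given in electronic energy, unless something else is named; a barrier is counted from the separated molecules. On the ordering of the two barriers, the blind forecast that path 1 would have the lower barrier does not hold: the barrier in electronic energy above the separated molecules at ωB97M-V/def2-TZVP//B3LYP-D3(BJ)/def2-SVP in the gas phase on path 1, 6.4 kcal/mol, is higher than that on path 2, 5.2 kcal/mol. The blind forecast of 2.0 kcal/mol for the gap by which path 1 would lie below the other, both barriers taken in electronic energy above the separated molecules at ωB97M-V/def2-TZVP//B3LYP-D3(BJ)/def2-SVP in the gas phase, came out 3.2 kcal/mol too large. The barrier in electronic energy above the separated molecules at ωB97M-V/def2-TZVP//B3LYP-D3(BJ)/def2-SVP in the gas phase of path 1 lies 1.2 kcal/mol above that of path 2, and path 2 is favoured over path 1, of the paths computed.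

What do the two transition states look like? By bond order is meant the Wiberg bond order in the IAO basis, at B3LYP-D3(BJ)/def2-SVP. Take the pairing that puts C2 on the substituted carbon: C2-C4 has made 17% of its change in bond order at the transition state of path 2, and C7-C6 has made 21% of its change in bond order. Now the other pairing, with C7 on the substituted carbon: C2-C6 has made 20% of its change in bond order at the transition state of path 1, and C7-C4 has made 17% of its change in bond order. Reading those two shares against each other, C2-C6 and C7-C4 are about equally far along at the transition state of path 1. As for where each saddle point sits along its path, the transition state is early in both paths. Set side by side, the two paths are about the same in the mean share of their change in bond order that the two forming bonds have made and the synchronicity, all at the transition state.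

At the end of each path stands its ring, and the reaction energy in electronic energy between the separate, relaxed molecules of the two sides at ωB97M-V/def2-TZVP//B3LYP-D3(BJ)/def2-SVP in the gas phase on path 2, -97.6 kcal/mol, and that on path 1, -98.2 kcal/mol, are about the same. A final look at the two barriers: the barrier in electronic energy above the separated molecules at B3LYP-D3(BJ)/def2-SVP in the gas phase on path 2, 2.9 kcal/mol, and that on path 1, 3.9 kcal/mol, are about the same.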